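How high is the barrier when a sulfur-bound oxygen with a formal negative charge meets chloromethane? The reaction as drawn is `CC[C@@H](Nc1n[s+:1]([O-:3])nc1Nc1cccc(C(=O)N(C)C)c1[O-])c1cc(C(C)C)co1.[CH3:6][Cl:4]>>CC[C@@H](Nc1n[s+:1]([O:3][CH3:6])nc1Nc1cccc(C(=O)N(C)C)c1[O-])c1cc(C(C)C)co1.[Cl-:4]`. The change drawn is an SN2 attack on an alkyl halide by an anion.

In the substrate, S1 stands in a five-membered ring between two ring nitrogens and bears a formal positive charge. O3 sits on S1 and bears a formal negative charge. Each of the two ring carbons carries a further nitrogen. One of these nitrogens is joined to a carbon that bears an ethyl group and a furan ring with an isopropyl group. The other is joined to a benzene ring, and that ring holds a second oxygen with a formal negative charge, on the carbon between the one bearing the nitrogen and the one bearing the dimethylamide group. The drawing makes O3 the reacting oxygen, and the second oxygen keeps its charge on both sides. The chloromethane offers C6, which carries three hydrogens and Cl4.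

As drawn, O3-C6 forms and C6-Cl4 breaks. In the product, O3 bridges S1 and the methyl group, and chloride stands apart as an ion. How long are these two bonds at the transition state? What are their bond orders there, and what of S1-O3, the bond that holds the reacting oxygen? Which partner gives up charge? What is the barrier, and where does the step finish?

Throughout, GFN2-xTB supplied charges and Wiberg bond orders. The reactant side has C6-Cl4 of length 1.81 Å at the path's reactant end. The product side has O3-C6 of length 1.48 Å at the end of the path. Between these two pictures, the saddle point has an O3-C6 separation of 1.83 Å and C6-Cl4 at 2.48 Å in the transition structure. The same structure carries an O3-C6 bond order of 0.48 and a C6-Cl4 bond order of 0.34. The bond that holds O3 to S1 shows an S1-O3 bond order of 1.49. Between the partners, the substrate has given up charge at the saddle point, and the chloromethane has taken up charge at the saddle point.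

The neural network potential OrbMol v2 yielded both energies and geometries. In what comes next, the measure is gas-phase free energy (1 atm, 298 K, low modes treated after Grimme), from the separated molecules, except where stated. The step has a barrier of 32.4 kcal/mol. It closes with a reaction energy of 32.9 kcal/mol between the isolated, relaxed molecules of both sides. A single initial conformer lies behind the barrier. The potential stands in for ωB97M-V with def2-TZVPD.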